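Start with the ring: at the saddle point of this step the reacting atoms form a ring of six atoms, and that ring is where the bonds change. What goes in? You have `C[NH:6][CH2:2][C:8](=[O:1])O` and `C[OH:9]`. What comes out? A single molecule, `CNC(O)(O)COC`.

Read the structures and you can see what has to happen. N6 sits on C2 in the reactant and on C8 in the product, so C2-N6 breaks and C8-N6 forms. O9 gives up its hydrogen to O1: O9-H9 breaks and O1-H9 forms. C2-O9 forms as well, and C8-O1 drops to a single bond.

Where was this saddle point found? At B3LYP-D3(BJ)/def2-SVP, in the gas phase. The saddle point and the minima on both sides were optimised there, and every other level you meet today is a single point on those geometries. That leaves two open questions. How high is the barrier at each level? And how far does the number differ from level to level?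

Unless something else is named, an energy here is an electronic energy at B3LYP-D3(BJ)/def2-SVP in the gas phase, and a barrier is counted from the separated molecules. Your starting number is a 54.6 kcal/mol barrier in electronic energy above the separated molecules at B3LYP-D3(BJ)/def2-SVP in the gas phase. Leave the dispersion term off and keep the basis set, and you have a 58.7 kcal/mol barrier in electronic energy above the separated molecules at B3LYP/def2-SVP//B3LYP-D3(BJ)/def2-SVP in the gas phase. What about a different functional with a different basis set? The calculation has a 59.7 kcal/mol barrier in electronic energy above the separated molecules at ωB97M-V/def2-TZVP//B3LYP-D3(BJ)/def2-SVP in the gas phase.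

Now the shifts, in the same order. At B3LYP-D3(BJ)/def2-SVP, in electronic energy, the D3(BJ) dispersion term lowers the barrier, counted from the separated molecules, by 4.1 kcal/mol. And for the other functional and basis set, set against B3LYP-D3(BJ)/def2-SVP, ωB97M-V/def2-TZVP//B3LYP-D3(BJ)/def2-SVP raises the barrier, counted from the separated molecules, by 5.1 kcal/mol, both in electronic energy in the gas phase.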